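In `[H]/N=[C:1](\C)[C@H:9](C)[C:4](N)=[O:8]>>[H]/N=[C:1](\C)[O:8]/[C:4](N)=[CH:9]/C`, the reacting atoms carry the following groups as drawn: C1 is an imine carbon, doubly bonded to a nitrogen that bears one hydrogen, and it also bears a methyl group; its neighbour C9 bears one hydrogen and one methyl group and is a stereocentre, with four different substituents; C4 is the carbonyl carbon of a primary amide, bearing an amino group and doubly bonded to O8. Steps of two public data sets, computed anew, with the same pattern of forming, breaking and order-changing bonds between the same elements make up its class. The reactant is an open-chain molecule in which C9 links the imine carbon to the amide carbon, and O8 stands two bonds from C9 and three bonds from C1. Reactant and product are isomers, and the step is a shift within one molecule. The migrating unit is C1 with its nitrogen and its methyl group, and it passes from carbon to oxygen: C9-C1 breaks and C1-O8 forms. In the same step, C9-C4 rises to a double bond and C4-O8 drops to a single bond. At the saddle point, the reacting atoms C1, C9, C4 and O8 form a ring of four atoms. No hydrogen changes its place, and the imine double bond and the bond from C4 to the amino group are drawn alike on both sides. The product holds O8 as a bridge between C1 and C4, and a carbon-carbon double bond between C4 and C9; C9 now bears its hydrogen and methyl group on that double bond and is no longer a stereocentre. Geometries from B3LYP-D3(BJ)/def2-SVP; on them electronic energies in the gas phase, barriers from the minimum at the reactant end of the path. The barrier of this step: 76.4 kcal/mol at M06-2X/def2-TZVP; 76.2 kcal/mol at ωB97M-V/def2-TZVP; the move, -0.2 kcal/mol. Eight of ten of the 241 steps of its class computed alike show a move between -1.3 kcal/mol and +0.7 kcal/mol, with a median of -0.4 kcal/mol: this step lies inside that span. Between M06-2X/def2-TZVP and ωB97M-V/def2-TZVP the class's median move is small, -0.4 kcal/mol: on a next step of this class computed alike it is the allowance that counts: 1.1 kcal/mol around the barrier at M06-2X/def2-TZVP with the median added, as in eight of ten or more of these steps. On this step itself 76.4 kcal/mol with the median added gives 76.0 kcal/mol, 0.2 kcal/mol from the 76.2 kcal/mol at ωB97M-V/def2-TZVP: within that allowance; taken as it is, the barrier at M06-2X/def2-TZVP misses that at ωB97M-V/def2-TZVP by 0.2 kcal/mol; this step is one of the 241 steps counted.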